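Read from left to right, `COC/[C:5](=[N:6]\C)[N:2]=[N+:1]=[N-:4]>>COC[c:5]1[n:6](C)[n:4][n:1][n:2]1` requires one new bond, N6-N4, while N6-C5 and N2-N1 drop to single bonds and C5-N2 rises to a double bond, with the product ring written in alternating bonds. As drawn, from left to right, this step is an azide-tetrazole ring closure. The reactant is an open-chain azide: C5 is double-bonded to N6 and single-bonded to N2, the start of the linear chain N2, N1, N4. N1 carries a formal positive charge and N4 a formal negative charge. N6 bears a methyl group, and C5 bears a methoxymethyl group through its methylene carbon. The product is a tetrazole, a five-membered ring of one carbon and four nitrogens in the sequence C5, N6, N4, N1, N2, drawn with no formal charges. No bond of the reactant is lost. By reaction energy is meant the difference between the reactant and the product, each at its lowest located minimum; the geometries come from B3LYP-D3(BJ)/def2-SVP and stay the same at both levels; the energies are electronic, in the gas phase. This step's reaction energy is -18.3 kcal/mol at B3LYP-D3(BJ)/def2-SVP and -24.3 kcal/mol at ωB97M-V/def2-TZVP, a shift of -6.0 kcal/mol. Within the class, over 401 counted steps, the median shift is -5.7 kcal/mol and eight of ten fall between -6.2 kcal/mol and -5.1 kcal/mol; this step, one of those counted, lies inside that span. Given a further step of the class, the estimate of the reaction energy at ωB97M-V/def2-TZVP is the value at B3LYP-D3(BJ)/def2-SVP less 5.7 kcal/mol, give or take 0.6 kcal/mol, as far as that span reaches from the median; what the margin covers is the shift's spread among the counted steps, not the error of either level. Worked on this step, -18.3 kcal/mol less 5.7 kcal/mol makes -24.0 kcal/mol, against -24.3 kcal/mol at ωB97M-V/def2-TZVP; the two values lie 0.3 kcal/mol apart, inside the margin.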